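Let us put on the board what the forecaster could see and what stayed hidden from it. It had the two structures, `Oc1ccc(/[CH:5]=[CH:2]/[O:4][CH2:7][CH:8]=[CH2:1])cc1` going to `Oc1ccc([C@@H:5]([CH2:1][CH:8]=[CH2:7])[CH:2]=[O:4])cc1`, the list of bonds that change, and the information that the reacting atoms make a ring of six atoms in a boat shape at the transition state. It had no energy, no distance and no bond order from any calculation.

We read the drawing ourselves before we go on. O4 links the vinyl carbon C2 and the allylic methylene C7. The hydroxyphenyl ring sits on C5, the other end of the vinyl double bond. C1 is the terminal methylene of the allyl group. In the product, O4-C7 breaks and C5-C1 forms. C2-O4 rises to a double bond, the aldehyde carbonyl, and C7-C8 rises to a double bond as well. C5-C2 drops to a single bond, and C8-C1 drops to a single bond too. C5 ends up bearing four different groups.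

Now the reasoning from the structures alone. The forecaster reasoned that the boat would cost more than a chair arrangement of the same ring. It thought that the aryl group on C5 would pull two ways. The conjugation of the aryl group with the vinyl double bond should be lost as C5 becomes tetrahedral, and that should add to the cost. The forecaster argued that the aryl group could also stabilise a partly dissociated transition state, and it expected this to compensate in part. On balance it expected the barrier to come out somewhat under that of an unsubstituted parent in the boat. For the geometry, the forecaster pictured a stretched oxygen-carbon bond and a still long carbon-carbon contact. It expected the aryl group to lengthen that contact. The forecaster judged that the two partial bonds would be about equally advanced, and it concluded that the transition state would be central.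

We turn to the optimised saddle point, beginning with the bond to oxygen. At the start of the path we have O4-C7 measuring 1.42 Å at the reactant end of the path, and then comes O4-C7 measuring 2.02 Å at the transition state. On this distance, the forecast of 1.90 Å for O4-C7 was 0.12 Å too short, which counts as a hit. The carbon-carbon contact is next: the saddle point shows C5-C1 measuring 2.48 Å, against C5-C1 measuring 1.53 Å at the product end of the path. The blind forecast of 2.30 Å for C5-C1 at the transition state was 0.18 Å too short.

How far has each bond come? A word on conventions here: the charges are IAO charges and the bond orders are of Wiberg's kind, in the IAO basis, at B3LYP-D3(BJ)/def2-SVP. In the computed structure we find an O4-C7 bond order of 0.36 at the transition state and a C5-C1 bond order of 0.24. Counted as progress, O4-C7 has made 62% of its change in bond order, while C5-C1 has made 24% of its change in bond order. The breaking bond is thus ahead of the forming one, against the forecaster's guess that the two would be about equally advanced. Across the pair, the two forming and breaking bonds have made 43% of their change in bond order on average. As for where the saddle point lies along the way, the blind forecast that the transition state would be central holds: the transition state is central.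

That leaves the height of the climb. For the bookkeeping, energies are given in electronic energy at ωB97M-V/def2-TZVP//B3LYP-D3(BJ)/def2-SVP in the gas phase, unless something else is named, and a barrier is counted from the reactant at its lowest located minimum. The rearrangement as a whole has a reaction energy in electronic energy between the separate, relaxed molecules of the two sides at ωB97M-V/def2-TZVP//B3LYP-D3(BJ)/def2-SVP in the gas phase that comes to -17.2 kcal/mol. For the saddle point the calculation gives a 35.5 kcal/mol barrier in electronic energy above the reactant at its lowest located minimum at ωB97M-V/def2-TZVP//B3LYP-D3(BJ)/def2-SVP in the gas phase. Set against that number, the blind forecast of 34.0 kcal/mol for the barrier in electronic energy above the reactant at its lowest located minimum at ωB97M-V/def2-TZVP//B3LYP-D3(BJ)/def2-SVP in the gas phase was 1.5 kcal/mol too low, which counts as a hit.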